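Student: How high is the barrier for this step, and how much does the number depend on the level of theory?

Tutor: Begin with the bonds that have to be made and broken in `COC(=O)c1ccc([S@@:6](=O)[O:9][CH2:7][CH:8]=[CH2:2])cc1>>COC(=O)c1ccc([S@:6](=O)([CH2:2][CH:8]=[CH2:7])=[O:9])cc1`: C2-S6 forms and C7-O9 breaks. The step drawn here, read from left to right, is a [2,3] rearrangement of an allyl sulfinate to an allyl sulfone.

Now read the two sides against each other. On the left, S6 carries the benzene ring with its ester group, one oxygen drawn double, and O9, and O9 holds the three-carbon chain through C7. That chain ends in a double bond between C8 and C2. On the right, S6 holds the same chain through C2, the far end, so the chain reaches sulfur by its other end. Sulfur goes from three neighbours to four. As drawn, C2-C8 drops to a single bond, C8-C7 rises to a double bond, and O9-S6 rises to a double bond. The benzene ring and the ester group stay as they are in the drawing.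

At the saddle point the reacting atoms form a ring of five atoms: S6, O9, C7, C8 and C2. That saddle point and the minima on both sides were optimised at B3LYP-D3(BJ)/def2-SVP, and every other level here is a single point on those geometries. Three questions are open. How high does the saddle point stand above the reactant? What do the other levels give for these structures? And how far apart do those numbers lie?

The level is B3LYP-D3(BJ)/def2-SVP in the gas phase and the energies are given in electronic energy, unless something else is named; a barrier is counted from the reactant at its lowest located minimum. The calculation gives the step a 35.0 kcal/mol barrier in electronic energy above the reactant at its lowest located minimum at B3LYP-D3(BJ)/def2-SVP in the gas phase. Next in line stands a 36.3 kcal/mol barrier in electronic energy above the reactant at its lowest located minimum at PBE0-D3(BJ)/def2-SVP//B3LYP-D3(BJ)/def2-SVP in the gas phase. Then comes a 41.5 kcal/mol barrier in electronic energy above the reactant at its lowest located minimum at ωB97X-D/def2-SVP//B3LYP-D3(BJ)/def2-SVP in the gas phase. The last of the four levels has a 35.4 kcal/mol barrier in electronic energy above the reactant at its lowest located minimum at ωB97X-D/def2-TZVP//B3LYP-D3(BJ)/def2-SVP in the gas phase.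

Now the other end of the path: how do the two sides stand against each other? The geometry's own level has a reaction energy in electronic energy between the separate, relaxed molecules of the two sides at B3LYP-D3(BJ)/def2-SVP in the gas phase that comes to 2.5 kcal/mol. Next in line stands a reaction energy in electronic energy between the separate, relaxed molecules of the two sides at PBE0-D3(BJ)/def2-SVP//B3LYP-D3(BJ)/def2-SVP in the gas phase that comes to -1.4 kcal/mol. Then comes a reaction energy in electronic energy between the separate, relaxed molecules of the two sides at ωB97X-D/def2-SVP//B3LYP-D3(BJ)/def2-SVP in the gas phase that comes to 0.3 kcal/mol. The last of the four levels has a reaction energy in electronic energy between the separate, relaxed molecules of the two sides at ωB97X-D/def2-TZVP//B3LYP-D3(BJ)/def2-SVP in the gas phase that comes to -13.5 kcal/mol.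

What is each shift of the barrier against the geometry's own level? Taking the levels in the same order, in electronic energy in the gas phase, the change from B3LYP-D3(BJ)/def2-SVP to PBE0-D3(BJ)/def2-SVP//B3LYP-D3(BJ)/def2-SVP raises the barrier, counted from the reactant at its lowest located minimum, by 1.3 kcal/mol. Next, in electronic energy in the gas phase, the change from B3LYP-D3(BJ)/def2-SVP to ωB97X-D/def2-SVP//B3LYP-D3(BJ)/def2-SVP raises the barrier, counted from the reactant at its lowest located minimum, by 6.5 kcal/mol. Finally, in electronic energy in the gas phase, the change from B3LYP-D3(BJ)/def2-SVP to ωB97X-D/def2-TZVP//B3LYP-D3(BJ)/def2-SVP moves the barrier, counted from the reactant at its lowest located minimum, by 0.4 kcal/mol, which counts as about the same.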